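How high is the barrier for this azide and this alkyne, and how much does the number differ from one level of theory to another?

Two new bonds have to form in `Fc1cccc([N:2]=[N+:3]=[N-:8])c1.c1coc([C:7]#[CH:6])c1>>Fc1cccc(-[n:2]2[n:3][n:8][cH:6][c:7]2-c2ccco2)c1`: N2-C7 and N8-C6, and the drawing has no bond that breaks. On the left, N2 is the azide nitrogen attached to the benzene ring that carries the fluorine, and N8 is the far end of the azide. In the alkyne, C6 is the end that bears hydrogen, and C7 is the carbon attached to the furan ring. The two end atoms of the azide reach across to the two alkyne carbons, so a new five-membered ring of three nitrogens and two carbons closes. The step drawn here, read from left to right, is a 1,3-dipolar cycloaddition of an azide to an alkyne.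

To put a number on this crossing, we need the saddle point between the two sides. That saddle point and the minima on both sides were optimised at B3LYP-D3(BJ)/def2-SVP, and every other level here is a single point on those same geometries. Two questions are open. How high does the saddle point stand above the two separate molecules at each level? And what reaction energy belongs to each level?

What follows is electronic energy at B3LYP-D3(BJ)/def2-SVP in the gas phase, with each barrier counted from the separated molecules, wherever nothing else is named. For the saddle point, the calculation arrives at a barrier of 12.3 kcal/mol above the separated molecules, in electronic energy at B3LYP-D3(BJ)/def2-SVP in the gas phase. Alongside it stands a reaction energy of -70.0 kcal/mol between the separate, relaxed molecules of the two sides, in electronic energy at B3LYP-D3(BJ)/def2-SVP in the gas phase.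

Now keep the functional and change the basis set. This single point yields a barrier of 15.8 kcal/mol above the separated molecules, in electronic energy at B3LYP-D3(BJ)/def2-TZVP//B3LYP-D3(BJ)/def2-SVP in the gas phase. Beside that barrier comes a reaction energy of -62.6 kcal/mol between the separate, relaxed molecules of the two sides, in electronic energy at B3LYP-D3(BJ)/def2-TZVP//B3LYP-D3(BJ)/def2-SVP in the gas phase. Set against B3LYP-D3(BJ)/def2-SVP, B3LYP-D3(BJ)/def2-TZVP//B3LYP-D3(BJ)/def2-SVP raises the barrier, counted from the separated molecules, by 3.5 kcal/mol; both barriers are in electronic energy in the gas phase.

Next, change the functional and keep that basis set. The saddle point now shows a barrier of 21.7 kcal/mol above the separated molecules, in electronic energy at M06-2X/def2-TZVP//B3LYP-D3(BJ)/def2-SVP in the gas phase. The two sides of the step are linked by a reaction energy of -66.8 kcal/mol between the separate, relaxed molecules of the two sides, in electronic energy at M06-2X/def2-TZVP//B3LYP-D3(BJ)/def2-SVP in the gas phase. Set against B3LYP-D3(BJ)/def2-SVP, M06-2X/def2-TZVP//B3LYP-D3(BJ)/def2-SVP raises the barrier, counted from the separated molecules, by 9.4 kcal/mol; both barriers are in electronic energy in the gas phase.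

The last level brings a third functional and a third basis set. On the same geometries, the saddle point has a barrier of 17.9 kcal/mol above the separated molecules, in electronic energy at ωB97X-D/6-311+G(d,p)//B3LYP-D3(BJ)/def2-SVP in the gas phase. With it goes a reaction energy of -72.0 kcal/mol between the separate, relaxed molecules of the two sides, in electronic energy at ωB97X-D/6-311+G(d,p)//B3LYP-D3(BJ)/def2-SVP in the gas phase. Set against B3LYP-D3(BJ)/def2-SVP, ωB97X-D/6-311+G(d,p)//B3LYP-D3(BJ)/def2-SVP raises the barrier, counted from the separated molecules, by 5.6 kcal/mol; both barriers are in electronic energy in the gas phase.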